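Start with the reaction as drawn, `[H]/N=C(\N)[N@@H+:3]([O-:8])[CH3:1]>>[H]/N=C(\N)[NH:3][O:8][CH3:1]`: on N3 you find a methyl group with its carbon C1, the oxygen O8, a hydrogen, and the central carbon of a guanidine skeleton. The bonds that change in this step: a carbon-oxygen bond forms and a carbon-nitrogen bond breaks; the members of its class, steps that start from one molecule, drawn from a public data set and recomputed here, share this pattern. Of a structure only the changing bonds, and which of them have an atom in common, decide on membership; 10 non-hydrogen atoms is the largest member's size.

What do you have on the left? You have one molecule, neutral overall, with two formal charges on neighbouring atoms: N3 carries the plus and O8 carries the minus. How many neighbours does each reacting atom have? N3 has four, all different and all joined by single bonds, and the drawing gives N3 a defined configuration. O8 has one neighbour, N3. C1 has three hydrogens, and N3 is its one neighbour among the heavy atoms. What stands next to N3? The central carbon carries two further nitrogens: an amino nitrogen and, through a double bond, an imine nitrogen with one hydrogen.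

Now the change. C1-N3 breaks, and C1-O8 forms. The methyl carbon therefore ends up on the atom next door, and the three reacting atoms form the chain C1, O8, N3. What is new in the product? O8 now bears the methyl group, which makes a methoxy group on N3. N3 now has three neighbours, and it and O8 stand as neutral atoms.

Both barriers count from the minimum at the reactant end of the path, at B3LYP-D3(BJ)/def2-SVP, with geometries and harmonic frequencies of that level, as an ideal gas at 298.15 K and 1 atm; in this class one molecule passes through the saddle point. A Gibbs free energy of activation adds to the electronic barrier the changes in zero-point energy, thermal enthalpy and, times minus the temperature, entropy. This step's barrier is 60.4 kcal/mol in electronic energy and 58.2 kcal/mol in free energy: a correction of -2.2 kcal/mol. Taken alone the entropy term amounts to -0.3 kcal/mol; with one molecule, translation is kept and rotation nearly so, and what changes is vibration. 137 steps counted for the class: a median correction of -2.3 kcal/mol, four in five between -3.4 kcal/mol and -0.6 kcal/mol; this step's correction lies inside that range. For a further step of the class: its electronic barrier less 2.3 kcal/mol, margin 1.7 kcal/mol: enough in at least four of five counted steps. For this step the median correction gives 58.1 kcal/mol, the computed barrier 58.2 kcal/mol: a gap of 0.1 kcal/mol, inside the margin.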